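`Fc1cccc([NH2+:9][BH3-:8])c1.C[C:4](C(F)(F)F)=[O:6]`

Nitrogen N9 of the amine borane carries four things as drawn: the boron B8, the hydrogen H9, another hydrogen and a benzene ring with a fluorine on it. One ring carbon lies between the carbon holding the fluorine and the carbon holding N9. Boron B8 holds three hydrogens, and H8 is the one of them that moves. N9 is drawn with a formal plus charge and B8 with a formal minus charge. The partner is a ketone, whose carbonyl carbon C4 bears a methyl group and a trifluoromethyl group, with O6 doubly bonded to it. As drawn, C4 and O6 hold no hydrogen. The whole change reads `Fc1cccc([NH2+:9][BH3-:8])c1.C[C:4](C(F)(F)F)=[O:6]>>Fc1cccc([NH:9][BH2:8])c1.C[C@H:4](C(F)(F)F)[OH:6]`.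

The step drawn here, read from left to right, is a transfer of two hydrogens from an amine borane to a carbonyl group.

Follow the two named hydrogens from left to right. H9 starts on N9 and ends on O6: H9-N9 breaks and the new bond H9-O6 forms. H8 starts on B8 and ends on C4: B8-H8 breaks and the new bond H8-C4 forms. That makes two bonds that form and two that break, all in the same step as drawn. C4-O6 drops to a single bond, and O6 ends up as a hydroxyl group carrying the former H9.

Now look at what the right-hand side holds at each reacting atom. C4 carries four different things: the former H8, O6, the methyl group and the trifluoromethyl group, and it is drawn with a defined handedness. N9 keeps the fluorinated benzene ring and B8, and it still has one hydrogen. B8 keeps its two unnamed hydrogens. The formal charges on N9 and B8 are gone from the drawing. The methyl group, the trifluoromethyl group and the fluorine stay where they were. The two molecules that leave the step are an aminoborane, `BNc1cccc(F)c1`, and a trifluoromethyl alcohol, `C[C@@H](O)C(F)(F)F`.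

A bond's progress is the share made of its change in Wiberg bond order from end to end of the path; the energies, electronic, in the gas phase, at B3LYP-D3(BJ)/def2-SVP, count from the complex of the two partners. 6.6 kcal/mol up to the saddle point, -25.9 kcal/mol from end to end of the path. The saddle point has H9-O6 at 1.45 Å (bond order 0.23), H8-C4 at 1.43 Å (bond order 0.37), H9-N9 at 1.11 Å (bond order 0.66) and B8-H8 at 1.35 Å (bond order 0.55). 32%: so far, on the mean, the four forming and breaking bonds have come at the saddle point; over 97 steps of the class, computed alike, the median is 38%, and the middle eight tenths run from 35% to 41%: this step lies under the lower end of that span. Of these steps the half with a reaction energy of -15.3 kcal/mol or under has its saddle points at a median of 38%, the other half at 39%: within a point of each other: in this class the two halves do not part; this step is of the more downhill half. Over 87 classes computed alike the classes' saddle points lie at a median of 27% in the most downhill third of the classes, by their median reaction energies (-107.9 kcal/mol to -31.5 kcal/mol), of 39% in the middle third and of 51% in the third at the uphill end (-9.5 kcal/mol to +39.7 kcal/mol); this step's class, at -15.3 kcal/mol, stands in the middle third; for related steps textbooks know this direction, the more downhill the earlier the saddle point, as the Hammond postulate. Eight of ten or more of the steps of this step's class keep within 3 points of its median; allow for as much on a next step of the class.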